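Start with the link between the rings, the one connection on which the whole shape of each of these compounds swings. In `[C@@H]1(C(O)=O)CN(CCN/N=[CH:8]/[c:4]2ccc[cH:9][c:5]2-[c:2]2[c:1](cc(c[c:7]2[F:6])F)F)CCC1`, case A, a fluorine-studded benzene ring is joined to a second benzene ring, and that second ring carries a hydrazone arm running through an ethyl chain to a piperidine with a carboxylic acid. In `[c:10]12[nH]ccc2cc[cH:14][c:12]1-[c:13]1[c:17](cc2NC(C/C(c2[c:11]1F)=N\OCC)(C)C)[F:15]`, case B, the fluorinated benzene ring is fused to a nitrogen ring with a gem-dimethyl carbon and an ethyl oxime ether, and its partner is an indole, attached through its benzene half.

Each shows the passage of two linked aromatic rings through a common plane.

The moving parts share a plan: on one side a benzene ring with fluorine on both flanks of the link, on the other a ring with hydrogen on one flank and carbon on the other. They part at that carbon. In case A it carries a free arm with a rotatable bond of its own, while in case B it is a ring-fusion atom, tied into the pyrrole ring and bearing the indole nitrogen.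

A neural network potential named OrbMol v2 supplied both geometries and energies.

Each path below reads as one ring swinging past the other, edge by edge, with atoms called as labelled in the drawings. Case A comes first. Of the four atoms beside the axis of case A, C1 bears a fluorine, C7 bears a fluorine, C4 bears an alkene or imine carbon and C9 bears a hydrogen. Put those flanks in pairs and the passing order follows. At the top C4 of case A faces C7 and C9 faces C1. The twist about C5-C2 of case A is about 65° at the outset, 6° at the top and about 65° at the finish. C8-C4 of case A turns as well on the way. Check the labels here: H8 sits on the imine carbon C8, and F6 sits on C7. Where C4 of case A passes C7, the nearest approach is H8···F6 at 2.17 Å.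

Barriers count from the starting form, as gas-phase electronic energy. On that scale the path takes a climb of 24.1 kcal/mol to the saddle point for case A. A single starting conformer stands behind each barrier. The ring then carries on through to its far side, and the path ends in a form drawn like the first. Counted from the start, the final form of case A is 2.1 kcal/mol higher.

Now case B, where the indole takes the place of the arm-bearing ring. Next to the axis of case B, C10 belongs to a fused ring, C14 bears a hydrogen, C17 bears a fluorine and C11 bears a fluorine. In the flat form of case B C17 lines up with C14, and C11 with C10. The twist about C13-C12 of case B moves from about 55° through 1° at the top to about 55°. Here H14 sits on C14 and F15 sits on C17. On the edge where C17 of case B faces C14, the closest contact at the top is F15···H14 at 1.88 Å. On the same scale this path takes a climb of 13.6 kcal/mol to the saddle point for case B. The end of case B lies at 0.3 kcal/mol against the start, which counts as level.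

The barrier of case A is 10.5 kcal/mol higher than that of case B.

That gap belongs to the molecules whole, and the flanks are only the part I read first. The molecules differ in more than the groups beside the axis. The piperidine acid and hydrazone arm of case A and the oxime ring of case B lie outside the flanks, and each comes along in the energy. Each molecule has one computed saddle point here, and more may exist. One last line for your files, on where the energies come from. The potential was trained to match ωB97M-V with def2-TZVPD.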